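On the left of `CC(C)O[C:8](=[O:2])[CH2:1][Si:7](C)(C)C>>CC(C)O[C:8]([O:2][Si:7](C)(C)C)=[CH2:1]`, the methylene carbon C1 sits between a trimethylsilyl group and an ester carbon, C8. C1 carries two hydrogens, Si7 and C8. Besides C1, Si7 carries three methyl groups. C8 is the carbonyl carbon: it holds O2 through a double bond and also holds the oxygen of an isopropoxy group. O2 has one neighbour, C8.

As drawn, from left to right, this step is a 1,3-shift of a silyl group from carbon to oxygen.

The reactant, `CC(C)O[C:8](=[O:2])[CH2:1][Si:7](C)(C)C`, is the isopropyl ester of trimethylsilylacetic acid. Si7, C1, C8 and O2 make a chain of four atoms in it, with silicon at one end and the carbonyl oxygen at the other. All four bonds that change involve atoms of this chain. Two of them are bonds to silicon: Si7-C1 breaks and Si7-O2 forms. The other two lie along the carbon and oxygen part of the chain: C1-C8 rises to a double bond and C8-O2 drops to a single bond.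

The three methyl groups stay on Si7, and the isopropoxy group stays on C8 through its oxygen. That carbon-oxygen bond is drawn single on both sides. C8 has the same three neighbours on both sides: C1, O2 and the isopropoxy oxygen. Neither side carries a formal charge, and the two structures hold the same atoms.

The product, `[CH2:1]=[C:8](OC(C)C)[O:2][Si:7](C)(C)C`, has a new silicon-oxygen bond and a new carbon-carbon double bond. C1 is now a methylene end bearing its two hydrogens, and O2 now bears Si7 and links it to C8.

Gas phase, electronic energies, barriers from the reactant at its lowest located minimum; the geometries come from B3LYP-D3(BJ)/def2-SVP. The barrier of this step: 36.8 kcal/mol at M06-2X/def2-TZVP; 36.3 kcal/mol at ωB97M-V/def2-TZVP; the move, -0.5 kcal/mol. The 118 steps of its class computed alike show -0.6 kcal/mol in the median for that change, eight of ten between -0.9 kcal/mol and -0.4 kcal/mol: this step lies inside that span. The barrier at M06-2X/def2-TZVP with the class's median added came within 0.3 kcal/mol of the barrier at ωB97M-V/def2-TZVP in eight of ten or more of these steps: allow for as much on a next step of the class. On this step itself 36.8 kcal/mol with the median added gives 36.2 kcal/mol, 0.1 kcal/mol from the 36.3 kcal/mol at ωB97M-V/def2-TZVP: within that allowance; without the median added the miss is 0.5 kcal/mol; this step is one of the 118 steps counted.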